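Read from the drawing `FC(F)/[N:2]=[CH:9]/[CH:3]=[N+:1]=[N-:6]>>FC(F)[n:2]1[n:6][n:1][cH:3][cH:9]1`, a difluoromethyl group stands on N2, and N6 is the bare end of a diazo group. As drawn, from left to right, this step is a ring closure of an alpha-diazoimine to a 1,2,3-triazole. The reactant is an open chain: N2 is the imine nitrogen, double-bonded to C9; C9 is joined to C3; and C3 carries the diazo group, with N1 in its middle bearing the formal plus charge and N6 the formal minus charge. C3 and C9 each carry one hydrogen. The product is a neutral five-membered ring of three nitrogens and two carbons. The one new bond is N2-N6, which closes the ring, and no bond breaks. In the ring written with alternating bonds, N2-C9 and C3-N1 each drop to a single bond and C9-C3 rises to a double bond. In the ring, N2 bonds to C9, N6 and the carbon of the difluoromethyl group, and N6 stands between N2 and N1. Both levels are run on one set of geometries, from B3LYP-D3(BJ)/def2-SVP; electronic energies in the gas phase are used throughout; by reaction energy is meant the difference between the reactant and the product, each at its lowest located minimum. This step's reaction energy reads -16.5 kcal/mol at M06-2X/def2-TZVP and -18.7 kcal/mol at ωB97M-V/def2-TZVP: the reaction energy shifts by -2.2 kcal/mol. Within the class, over 92 counted steps, the same change of level shifts the reaction energy by -2.4 kcal/mol in the median, by -2.9 kcal/mol to -1.8 kcal/mol in eight of ten; this step is among those counted and lies inside that span. Given a further step of the class, the estimate of the reaction energy at ωB97M-V/def2-TZVP is the value at M06-2X/def2-TZVP less 2.4 kcal/mol; the margin is 0.6 kcal/mol (how far the span above reaches from its median); that margin is on the change of level alone. Applied to this step, the rule turns -16.5 kcal/mol into -18.9 kcal/mol (less 2.4 kcal/mol); at ωB97M-V/def2-TZVP the calculation gives -18.7 kcal/mol, a gap of 0.2 kcal/mol, inside the margin.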